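How does the barrier of this step compare between two kinds of calculation, and what do I allow for on a next step of its class?

Let us read the groups at the reacting atoms straight off the drawing: `CC(=O)O[C:6]1=[CH:5][CH:8]=[CH:1][C@H:3]1[SiH:2](C)C>>CC(=O)O[C@:6]1([SiH:2](C)C)[CH:5]=[CH:8][CH:1]=[CH:3]1`. The step drawn here, read from left to right, is a [1,5]-sigmatropic shift of a silyl group around a cyclopentadiene ring.

The reactant is a cyclopentadiene ring of five carbon atoms, which run C6, C5, C8, C1 and C3 around the ring and back to C6. C3 is the one saturated ring carbon: it bears a hydrogen and the silicon atom Si2. Si2 bears a hydrogen of its own and two methyl groups, and all three stay on silicon through the step. Directly beside C3 in the ring stands C6, which bears the acetate group through its ester oxygen. That group stays on C6. C6 is doubly bonded to C5, and C1 is doubly bonded to C8. C5, C8 and C1 each bear one hydrogen on both sides of the arrow.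

C3 and C6 are direct neighbours, so the silyl group passes to the adjacent ring carbon, the one that bears the ester oxygen. Si2-C3 breaks and Si2-C6 forms in the same step. The double bonds of the ring are redrawn with it: C3-C1 rises to a double bond and C5-C8 rises to a double bond, while C6-C5 drops to a single bond and C8-C1 drops to a single bond. In the product, C6 is the saturated ring carbon and bears the ester oxygen and Si2, and C3 is a doubly bonded ring carbon that keeps its hydrogen.

Both barriers are electronic energies in the gas phase, counted from the reactant at its lowest located minimum, on geometries from B3LYP-D3(BJ)/def2-SVP. From M06-2X/def2-TZVP to ωB97M-V/def2-TZVP this step's barrier goes from 13.9 kcal/mol to 14.8 kcal/mol: by +0.9 kcal/mol. The class's own record, 212 steps computed alike: a median move of +1.0 kcal/mol, eight of ten from +0.7 kcal/mol to +1.1 kcal/mol: this step lies inside that span. For a next step of this class computed alike: add the class's median to the barrier at M06-2X/def2-TZVP and allow for 0.3 kcal/mol: so near the sum came to the barrier at ωB97M-V/def2-TZVP in eight of ten or more of these steps. For this step too the sum came within the allowance: 14.9 kcal/mol, 0.1 kcal/mol from its barrier at ωB97M-V/def2-TZVP.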